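`C[C:9](=[O:4])[CH2:7][B:1](c1ccncc1)c1ccncc1>>C[C:9]([O:4][B:1](c1ccncc1)c1ccncc1)=[CH2:7]`

`CC[B:1](CC)[CH2:7][C:9](C)=[O:4]>>CC[B:1](CC)[O:4][C:9](C)=[CH2:7]`

The two reactions drawn here belong to one class: read from left to right, each is a 1,3-shift of boron from carbon to oxygen in an alpha-boryl ketone.

What stays the same in the 4-pyridyl member and the ethyl member is the ketone end. Each starting molecule is a methyl ketone: C9 is the carbonyl carbon, double-bonded to O4, and it carries a methyl group on one side and the methylene carbon C7 on the other. C7 is bonded in turn to boron, B1, which has three carbons on it. The bond changes are shared as well: B1-O4 forms and B1-C7 breaks, while C7-C9 rises to a double bond and C9-O4 drops to a single bond.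

The one change between the two is the pair of groups on B1, directly on the atom where one bond forms and another breaks. The 4-pyridyl member carries two 4-pyridyl groups there, each a six-membered ring with one nitrogen, bonded to boron through the ring carbon opposite that nitrogen. The ethyl member carries two ethyl groups there. Each product is a boron enolate: a terminal methylene at C7, the methyl group still on C9, and O4 bridging C9 and B1, with B1 still holding its two 4-pyridyl or ethyl groups.

Gaps of 1.0 kcal/mol or less are left uncalled; all barriers here come from one level, B3LYP-D3(BJ)/def2-SVP, in the gas phase; a barrier means, for both members, the height above the reactant at its lowest located minimum; one set of geometries, from B3LYP-D3(BJ)/def2-SVP, serves both kinds of energy, and the harmonic frequencies come from there too; the free energies are for 298.15 K, each molecule taken as an ideal gas at 1 atm.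

The 4-pyridyl member comes to a barrier of 8.8 kcal/mol in electronic energy, the ethyl member to one of 10.0 kcal/mol: the two lie 1.2 kcal/mol apart, and the 4-pyridyl member has the lower barrier.

The barriers in free energy are 8.4 kcal/mol for the 4-pyridyl member and 11.0 kcal/mol for the ethyl member: the 4-pyridyl member has the lower barrier, by 2.6 kcal/mol.

The change from electronic energy to free energy moves the 4-pyridyl member's barrier by -0.4 kcal/mol and the ethyl member's by +1.0 kcal/mol: the gap (the ethyl member's barrier less the 4-pyridyl member's) goes from +1.2 kcal/mol to +2.6 kcal/mol and so moves by 1.4 kcal/mol.

Across 30 counted pairs of 35 reactions in this class, a gap moves by 1.0 kcal/mol in the median where a barrier moves by 1.4 kcal/mol (sizes alone), and by 2.0 kcal/mol or less in eight pairs of ten; of the 23 pairs with a called gap in electronic energy the order is the same in free energy for 19, the other way round for none and too close to call for 4; the class's count takes in this pair too.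

Turning to a further pair of the class, the gap in free energy is estimated as the gap in electronic energy, plus or minus 2.0 kcal/mol in eight cases of ten; a barrier by itself moves by 1.4 kcal/mol in the median, more than a gap (1.0 kcal/mol) but less than twice as far; what is counted is what the change of the kind of energy does to a pair's gap, not the error of the harmonic treatment.

With 1.4 kcal/mol, the move of this pair's gap lies within the allowance of 2.0 kcal/mol; the order of the two holds, with the 4-pyridyl member the lower in electronic energy as in free energy.

How often such an estimate holds was counted on some computed cases of the class; for further cases it may hold less often.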